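In `C/[C:4](C1OCCO1)=[S+:8]\[O-:3]`, C4 carries a methyl group and a dioxolane ring, joined through the ring carbon that stands between the two ring oxygens, while in `CC(=O)[C:1]#[CH:6]`, C1 carries an acetyl group and C6 a single hydrogen. The two combine to give `CC(=O)[C:1]1=[CH:6][O:3][S:8][C@@:4]1(C)C1OCCO1`. The step drawn here, read from left to right, is a 1,3-dipolar cycloaddition of a sulfine (a thiocarbonyl oxide) to an alkyne.

On the first partner, C4 is double-bonded to S8, and S8 holds O3. As drawn, S8 has a formal plus charge and O3 a formal minus charge. These three atoms make a chain, C4 at one end and O3 at the other, with S8 in the middle. On the second partner, C1 and C6 are joined by a triple bond, with C6 at the open end of the molecule. The carbonyl carbon of the acetyl group stands next to C1, and that carbonyl is the same on both sides of the drawn reaction, as is the dioxolane ring.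

Two new bonds form. C4-C1 forms between the chain's carbon end and the alkyne carbon with the acetyl group. O3-C6 forms between the chain's oxygen end and the alkyne carbon with the hydrogen. C4-S8 drops to a single bond, and C1-C6 drops to a double bond.

The product has a new five-membered ring holding one sulfur and one oxygen, and its double bond lies between C1 and C6. C4 is now a stereocentre, bearing the methyl group, the dioxolane ring, S8 and C1. C6 now bears O3 beside its hydrogen. The product is drawn with no formal charges.

Barriers from the separated molecules, in electronic energy, in the gas phase, on geometries optimised at B3LYP-D3(BJ)/def2-SVP. 4.8 kcal/mol at B3LYP-D3(BJ)/def2-SVP, 15.2 kcal/mol at B3LYP-D3(BJ)/def2-TZVP: this step's barrier moves by +10.4 kcal/mol between the two. The 511 steps of its class computed alike show +8.2 kcal/mol in the median for that change, eight of ten between +6.9 kcal/mol and +9.8 kcal/mol: this step lies over the upper end of that span. The barrier at B3LYP-D3(BJ)/def2-SVP with the class's median added came within 1.6 kcal/mol of the barrier at B3LYP-D3(BJ)/def2-TZVP in eight of ten or more of these steps: allow for as much on a next step of the class. This step's own sum, 13.0 kcal/mol, misses its barrier at B3LYP-D3(BJ)/def2-TZVP by 2.2 kcal/mol: more than the allowance.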